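As drawn, the reactant `N[C:5](N)([NH:4][CH3:6])[CH3:8]` carries four groups on its central carbon C5: two amino groups, the methyl carbon C8, and the nitrogen N4. N4 in turn bears a hydrogen and the methyl carbon C6, and H6 is one of the hydrogens on C6. The products are `N[C-:5](N)[NH+:4]=[CH2:6]` and methane, `[CH4:8]`. Three bonds change in the drawing. C5-C8 breaks, C6-H6 breaks, and C8-H6 forms. The reacting atoms C8, C5, N4, C6 and H6 make up a ring of five atoms at the transition state. In the first product C5 is drawn with a negative formal charge and N4 with a positive one, with a double bond from N4 to C6.

A forecaster who saw only these structures reasoned from the ring and from the charges. The forecaster judged the five-membered ring to be a tight arrangement for moving a hydrogen. It reasoned that the charge-separated product would lie high above the reactant, and that the two amino groups on C5 would do nothing for the negative charge there. The barrier was therefore expected to be very high. On timing, the forecaster argued that the lone pair of N4 should loosen the bond from C6 to H6, so that this bond would change before the new bond from H6 to C8. The forecaster thought that a product so high in energy should give a late transition state. The forecaster inferred that hydrogen movement and carbon-carbon rupture would be separate, so that the path would run in two stages.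

Two conventions are needed for following the path. For the energies, unless something else is named, an energy here is an electronic energy at B3LYP-D3(BJ)/def2-SVP in the gas phase, and a barrier is counted from the minimum at the reactant end of the path. For the bonds, by bond order is meant the Wiberg bond order in the IAO basis, by charge the IAO charge.

The place to look at the reactant end is the methyl carbon C8 and its distance to C5 and to H6. The calculation gives that at 2% of the stretch of the path in which the bonds change the electronic energy at B3LYP-D3(BJ)/def2-SVP in the gas phase is 28.1 kcal/mol above the minimum at the reactant end of the path, with C8-H6 at 2.36 Å (bond order 0.01), C5-C8 at 1.90 Å (0.83), C6-H6 at 1.10 Å (0.94).

What there is to look at next is the top of the path and its place along the way. The calculation finds that the transition state comes at 64% of the stretch of the path in which the bonds change. The climb to it comes out as a barrier of 69.3 kcal/mol in electronic energy above the minimum at the reactant end of the path at B3LYP-D3(BJ)/def2-SVP in the gas phase. On the same geometries the second level gives a barrier of 77.9 kcal/mol in electronic energy above the minimum at the reactant end of the path at ωB97M-V/def2-TZVP//B3LYP-D3(BJ)/def2-SVP in the gas phase. On the height, the blind forecast of 85.0 kcal/mol for the barrier in electronic energy above the minimum at the reactant end of the path at B3LYP-D3(BJ)/def2-SVP in the gas phase came out 15.7 kcal/mol too high. On the position, the blind forecast that the transition state would be late does not hold: judged by how far the bond changes have come, the transition state is central.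

How do the three bonds stand relative to one another on the way? For the carbon-carbon bond the calculation finds that C5-C8 reaches half of its change at 42% of the stretch of the path in which the bonds change. For the two bonds to the hydrogen, C8-H6 reaches half of its change at 65% of that stretch, and C6-H6 reaches half of its change at 66% of that stretch. On the sequence, the blind forecast that C6-H6 would change before C8-H6 along the path does not hold: along the path C8-H6 and C6-H6 change together. On the shape of the path, the forecast that the path would run in two stages does not hold: along the path the bonds change in one stage.

What remains is the product end, where methane and the fragment that keeps C5, N4 and C6 can be inspected through the same three distances. There the calculation gives that at 99% of the stretch of the path in which the bonds change the electronic energy at B3LYP-D3(BJ)/def2-SVP in the gas phase is 49.1 kcal/mol above the minimum at the reactant end of the path, with C8-H6 at 1.11 Å (bond order 0.90), C5-C8 at 2.88 Å (0.02), C6-H6 at 2.06 Å (0.07).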